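Start with what is drawn: `CC(C)[C:5]#[N+:8][O-:4].C[C:3](C1CC1)=[S:2]>>CC(C)[C:5]1=[N:8][O:4][C@@:3](C)(C2CC2)[S:2]1`. On the left, C5 carries an isopropyl group and is triply bonded to N8, and N8 bears O4. C3 carries a methyl group and a cyclopropyl group and is doubly bonded to S2. The step drawn here, read from left to right, is a 1,3-dipolar cycloaddition of a nitrile oxide to a thiocarbonyl group. Partner A is `CC(C)[C:5]#[N+:8][O-:4]`, which bears O4, C5 and N8, and partner B is `C[C:3](=[S:2])C1CC1`, which bears S2 and C3.

What must change? C5-S2 and O4-C3 have to form, closing a ring of C5, S2, C3, O4 and N8. In the product, C5-N8 is drawn as a double bond and S2-C3 as a single bond, and C3 has four different neighbours: O4, S2, the methyl group and the cyclopropyl group. The drawing fixes these connections and says nothing about the path, so the questions remain open.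

Which partner gives electrons? The gap from the HOMO of partner B to the LUMO of partner A at B3LYP-D3(BJ)/def2-SVP, 6.4 eV, is larger than the gap from the HOMO of partner A to the LUMO of partner B at B3LYP-D3(BJ)/def2-SVP, 5.0 eV.

How long are the new bonds at the saddle point? The optimised structure has C5-S2 at 2.45 Å and O4-C3 at 2.30 Å at the transition state. What do those lengths mean without an end point? The closed ring has C5-S2 at 1.78 Å at the product end of the path and O4-C3 at 1.44 Å.

Lengths are only one measure of progress, so what do the bond orders say? Here, bond orders are Wiberg bond orders in the IAO basis and charges are IAO charges, at B3LYP-D3(BJ)/def2-SVP. The saddle point has a C5-S2 bond order of 0.28 at the transition state and an O4-C3 bond order of 0.22. And the bonds already present between the reacting atoms? There the structure has a C5-N8 bond order of 2.17, an S2-C3 bond order of 1.53 and an N8-O4 bond order of 1.37.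

Has either new bond come further? C5-S2 has made 27% of its change in bond order, and O4-C3 has made 24% of its change in bond order. C5-S2 and O4-C3 are about equally far along at the transition state. Where, then, does the saddle point lie between the two ends? In the calculation, on average the two forming bonds stand at 25% of their change in bond order at the transition state. The saddle point is early, and along the path the bonds change in one stage.

Only now comes the question of height. Unless something else is named, barriers are counted from the complex of the two partners and given in free energy (low modes after Grimme, 1 atm), in the gas phase, at ωB97M-V/def2-TZVP//B3LYP-D3(BJ)/def2-SVP. The calculation gives a barrier of 12.6 kcal/mol in free energy (low modes after Grimme, 1 atm) above the complex of the two partners at ωB97M-V/def2-TZVP//B3LYP-D3(BJ)/def2-SVP in the gas phase. And where does the step end? The path closes with a reaction energy of -32.1 kcal/mol in free energy (low modes after Grimme, 1 atm) between the minima at the two ends of the path at ωB97M-V/def2-TZVP//B3LYP-D3(BJ)/def2-SVP in the gas phase.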